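Notes to self on this one, written so I can rebuild it cold. Start with what sits on the reacting atoms. In `[CH:2]#[N+:9][NH-:4]` C2 carries one hydrogen and a triple bond to N9. N9 bears the formal plus charge and stands between C2 and N4, and N4 bears the formal minus charge along with its own hydrogen. The two outer atoms of this partner are C2 and N4. In `C[C:3]#[C:7]c1cccnc1` a methyl group sits on C3, a pyridine ring sits on C7, and C3 and C7 share the triple bond. The two alkyne carbons therefore carry different groups.

The whole step as drawn: `[CH:2]#[N+:9][NH-:4].C[C:3]#[C:7]c1cccnc1>>C[c:3]1[nH:4][n:9][cH:2][c:7]1-c1cccnc1`.

As drawn, from left to right, this step is a 1,3-dipolar cycloaddition of a nitrile imine to an alkyne.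

Two bonds form, C2-C7 and N4-C3. That puts C2 next to the carbon with the pyridine ring, and N4 next to the carbon with the methyl group. The product `C[c:3]1[nH:4][n:9][cH:2][c:7]1-c1cccnc1` holds a five-membered ring with two nitrogens side by side, and a methyl group and a pyridine ring on neighbouring carbons. Its ring runs C3, N4, N9, C2, C7 and back to C3. N4 keeps its hydrogen, N9 has none, and the formal charges on N9 and N4 are gone from the drawing.

Now the conventions for everything that comes next: here the level is B3LYP-D3(BJ)/def2-SVP in the gas phase, energies are told in electronic energy and a barrier is measured from the complex of the two partners, save where something else is named. The bond orders are of Wiberg's kind, in the IAO basis.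

How far apart are C2 and C7, and N4 and C3, near the reactant end of the stretch? In the calculation, the point at 2% of the stretch of the path in which the bonds change has an electronic energy at B3LYP-D3(BJ)/def2-SVP in the gas phase of 10.9 kcal/mol above the complex of the two partners, with 2.60 Å for C2-C7 (bond order 0.07), 2.61 Å for N4-C3 (0.07).

Where does the transition state lie? The transition state comes at 22% of the stretch of the path in which the bonds change.

How high is it? The calculation gives a 14.3 kcal/mol barrier at B3LYP-D3(BJ)/def2-SVP in the gas phase, in electronic energy, above the complex of the two partners, and beside it stands a 15.0 kcal/mol barrier at ωB97M-V/def2-TZVP//B3LYP-D3(BJ)/def2-SVP in the gas phase, in electronic energy, above the complex of the two partners.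

How far have the two forming bonds come at the transition state? Early or late is judged here by the bond orders: on average the two forming bonds have come 17% of their way at the transition state (early under 40%, late over 60%), which makes it early; the place on the way, in per cent of the stretch, is a second measure.

Now back to C2-C7 and N4-C3 on the far side of the saddle point. Next on the path, the point at 26% of the stretch of the path in which the bonds change has an electronic energy at B3LYP-D3(BJ)/def2-SVP in the gas phase of 14.1 kcal/mol above the complex of the two partners, with 2.27 Å for C2-C7 (bond order 0.27), 2.37 Å for N4-C3 (0.23).

From the point at 26% of that stretch the energy has 114.8 kcal/mol yet to fall to the minimum at the product end of the path. The step has a -100.7 kcal/mol reaction energy at B3LYP-D3(BJ)/def2-SVP in the gas phase, in electronic energy, between the minima at the two ends of the path.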